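Two bonds have to be made in `CCC[C:8]#[N+:5][S-:9].NC(=O)[CH:3]=[CH2:4]>>CCC[C:8]1=[N:5][S:9][C@H:3](C(N)=O)[CH2:4]1`: C8-C4 and S9-C3. Two further bonds change their order: C4-C3 drops to a single bond, and C8-N5, drawn triple on the left, is drawn double on the right. Neither of these two is lost, and both new bonds belong to the same step.

The reacting chain of `CCC[C:8]#[N+:5][S-:9]` runs C8, N5, S9. C8 carries the propyl group and is joined to N5 by a triple bond. N5 bears a formal positive charge, and S9, joined to N5 alone, bears a formal negative charge. The molecule is therefore neutral overall. In the alkene `[CH2:4]=[CH:3]C(N)=O`, C3 carries the carboxamide group and one hydrogen, and C4 is the methylene end.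

The drawn product pairs the ends of the two partners in one particular way: S9 goes to C3, the carbon with the carboxamide group, and C8 goes to the methylene end C4. Reading the bonds around each atom of `CCC[C:8]1=[N:5][S:9][C@H:3](C(N)=O)[CH2:4]1` gives the whole change. C8 is now joined to the propyl group and to C4, and by a double bond to N5. N5 is joined to C8 and S9, S9 is joined to N5 and C3, and both are drawn as neutral atoms. C3 is joined by single bonds to S9, C4, the carboxamide carbon and hydrogen, and is drawn as a stereocentre of one configuration. The product is a five-membered ring holding C8, N5, S9, C3 and C4, with the propyl and carboxamide groups outside it. Three ring atoms come from one partner and two from the other.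

The saddle point of this step has the carboxamide's carbonyl group s-cis to the reacting C4-C3 double bond. How high is the barrier to reach it?

Energies are electronic, at B3LYP-D3(BJ)/def2-SVP; the barrier is counted from the complex of the two partners; each number in a solvent rests on single points at the gas-phase geometries and is set against the gas phase; 0.5 kcal/mol or less counts as about the same. For this saddle point the calculation gives a barrier of 14.2 kcal/mol in the gas phase. With the conductor-like model, acetonitrile lowers the barrier by 1.7 kcal/mol; toluene lowers it by 0.9 kcal/mol. With SMD, acetonitrile lowers the barrier by 1.6 kcal/mol; toluene lowers it by 0.3 kcal/mol: the second counts as about the same as in the gas phase. The two continuum models part most for toluene: SMD gives a barrier 0.6 kcal/mol higher than the conductor-like model. Charges are IAO charges. The labelled atoms are, as drawn, C8, N5 and S9 of the three-atom chain and C3 and C4 of the alkene; at them C8-C4 and S9-C3 form, C4-C3 drops to a single bond, and C8-N5 goes from triple to double. Signs aside, the labelled atoms bear about as much charge at the transition state as at the reactant end of the path. In every 100 steps computed alike whose labelled atoms bear about as much charge, signs aside, at the transition state, acetonitrile in the conductor-like model lowers the barrier in 51, raises it in 16 and leaves it about the same in 33: this step belongs to the 51 with the lower barrier; in SMD acetonitrile lowers this step's barrier.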